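Every bond stays in place across this step, every ring and substituent comes through untouched, and start and end are drawn alike. Look first at `c1c2s[n:3][c:6](c2cc(c1)[N+]([O-])=O)[NH:2][C:4]([c:1]1cn(cc[c:5]1=[O:8])C)=[O:7]`, compound P, and then at `n1[c:16](scc1)[NH:12][C:11](/[C:10]([OH:15])=C/C(c1ccc(cc1)Cl)=O)=[O:14]`, compound Q. Each shows a rotation around the bond from carbon to nitrogen of an N-aryl amide. Keep your eye on that axis and let the rest of each drawing wait a moment. Geometries and energies were computed with the neural network potential OrbMol v2.

What is alike at the moving part? In both drawings a carbonyl carbon holds the amide nitrogen, and that nitrogen carries a hydrogen and a carbon of a sulfur-containing aromatic ring, a carbon that is itself bonded to a ring nitrogen. On the acyl side of each amide, a further oxygen waits along the chain of bonds.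

What differs there? In compound P, C4 is bonded to C1 of a pyridinone ring with a methyl group on its ring nitrogen, and the further oxygen, O8, is the ring carbonyl oxygen on C5, the neighbour of C1. In compound Q, C11 is bonded to C10 of an open chain, and the further oxygen, O15, is a hydroxyl oxygen on C10 itself. On the nitrogen side, N2 carries C6 of an isothiazole fused to a benzene ring that bears a nitro group, while N12 carries C16 of an unfused thiazole. The chain of compound Q also runs on through an alkene to a ketone with a chlorophenyl group. The molecules differ in more than the groups next to the axis.

Take compound P first. Counting starts at the starting minimum, with gas-phase electronic energy. Climbing from the start, you meet a barrier of 15.1 kcal/mol for compound P. Each barrier comes from one starting conformer only. Where does the step end? Counted from the start, the final form of compound P is 6.7 kcal/mol higher, which leaves a return barrier of compound P of 8.4 kcal/mol. Which atoms change sides? C6 and H2 of compound P trade places: C6 is on the side of O7 in the starting form, H2 in the final form. In the starting form the torsion angle O7-C4-N2-H2 of compound P is about 180°, at the top of the barrier 109°, in the final form about 5°; the torsion angle O7-C4-N2-C6 of compound P moves from about 0° through -125° at the top of the barrier to about -160°. What does the top look like? At the top of the barrier both groups on N2 of compound P lean away from O7, one on each face of the carbonyl plane. And the axis itself? C4-N2 of compound P goes from 1.37 Å in the starting form to 1.45 Å at the top of the barrier and to 1.38 Å in the final form. The total of the bond angles around N2 of compound P reads about 335° at the top of the barrier, against 360° in the starting form and 358° in the final form. Does the amide hydrogen stay beside O8? The distance H2···O8 of compound P reads 2.4 Å at the top of the barrier, against 1.7 Å in the starting form and 3.8 Å in the final form. Do the neighbours join in? C1-C4 of compound P turns as well on the way, and the group joined through N2-C6 of compound P turns as well. In the starting form the tilt about C1-C4, counted from flat, of compound P is about 0°, at the top of the barrier about 25°, in the final form about 35°; the twist about N2-C6 (zero when flat) of compound P is about 0° in the starting form, about 25° at the top of the barrier and about 40° in the final form.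

Now go to compound Q and ask the same questions. Here you reach a saddle point 23.2 kcal/mol above the start for compound Q. The step of compound Q ends 10.6 kcal/mol above its start, and you are left with a barrier of 12.6 kcal/mol for the way back of compound Q. Who swaps sides this time? The side of O14 of compound Q is held by C16 in the starting form and by H12 in the final form. The torsion angle O14-C11-N12-H12 of compound Q is about 180° in the starting form, 69° at the top of the barrier and about 10° in the final form; the dihedral angle O14-C11-N12-C16 of compound Q reads -64° at the top of the barrier, against about 0° in the starting form and about -165° in the final form. Which way do the groups on the nitrogen lean? At the top of the barrier both groups on N12 of compound Q lean toward O14, one on each face of the carbonyl plane. What about the axis? At the top of the barrier C11-N12 of compound Q comes to 1.43 Å; it is 1.36 Å in the starting form and 1.37 Å in the final form. The sum of the three bond angles at N12 of compound Q goes from 360° in the starting form to about 345° at the top of the barrier and to 360° in the final form. And the amide hydrogen? H12···O15 of compound Q moves from 2.2 Å through 3.3 Å at the top of the barrier to 3.7 Å. Does anything beyond the axis join in? The group joined through C11-C10 of compound Q turns as well.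

Before you compare, keep the limits in view. One way over the top was computed per molecule, and more may exist. Remember too where these energies come from. OrbMol v2 imitates ωB97M-V with def2-TZVPD. Now set the pair side by side. Compound P passes over a barrier 8.1 kcal/mol lower than that of compound Q.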